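`C[C@@:8]1(N)[CH:3]=[C:6]([O-])[N@@+:4]1(C)O`

Notes to self, ring opening of the hydroxy-ammonium enolate. The ring in which the bonds change is made of N4, C8, C3 and C6, and at the saddle point these reacting atoms form a ring of four atoms. The whole step, with labels: `C[C@@:8]1(N)[CH:3]=[C:6]([O-])[N@@+:4]1(C)O>>C/[C:8](N)=[CH:3]\[C:6](=O)[N:4](C)O`.

Reading the reactant `C[C@@:8]1(N)[CH:3]=[C:6]([O-])[N@@+:4]1(C)O` as drawn: N4 carries a formal positive charge, a methyl group and a hydroxy group, and it is bonded to both C8 and C6. C8 holds a methyl group and an amino group. C6 bears the negatively charged oxygen and is drawn with a double bond to C3. In the product `C/[C:8](N)=[CH:3]\[C:6](=O)[N:4](C)O` the chain is open and neither formal charge is left. N4-C8 breaks; that is the only bond that breaks, and no bond forms. C8-C3 rises to a double bond. C6-C3 drops to a single bond. The oxygen on C6 ends as a carbonyl oxygen, next to N4.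

The saddle point and the minima on both sides of it were optimised at B3LYP-D3(BJ)/def2-SVP; the other levels are single points on those geometries.

Questions for later: how high is the barrier for breaking this bond? How does the number differ once the dispersion term is left out, and what comes out with the other level?

Convention before any number: energies are given in electronic energy at B3LYP-D3(BJ)/def2-SVP in the gas phase, unless something else is named, and a barrier is counted from the minimum at the reactant end of the path.

Shifts before barriers. On the dispersion term: at B3LYP-D3(BJ)/def2-SVP, in electronic energy, the D3(BJ) dispersion term moves the barrier, counted from the minimum at the reactant end of the path, by 0.4 kcal/mol, which counts as about the same. For the remaining level, set against B3LYP-D3(BJ)/def2-SVP, ωB97M-V/def2-TZVP//B3LYP-D3(BJ)/def2-SVP raises the barrier, counted from the minimum at the reactant end of the path, by 1.8 kcal/mol, both in electronic energy in the gas phase.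

Now the barriers themselves, in one line to remember: the barrier in electronic energy above the minimum at the reactant end of the path in the gas phase, always with the saddle point and the minima on both sides as optimised at B3LYP-D3(BJ)/def2-SVP, comes to 1.4 kcal/mol at B3LYP-D3(BJ)/def2-SVP, 0.9 kcal/mol at B3LYP/def2-SVP and 3.2 kcal/mol at ωB97M-V/def2-TZVP.

The reaction energies get their own paragraph. The geometry's own level yields a -33.3 kcal/mol reaction energy in electronic energy between the minima at the two ends of the path at B3LYP-D3(BJ)/def2-SVP in the gas phase. With the dispersion term left out there is a -34.8 kcal/mol reaction energy in electronic energy between the minima at the two ends of the path at B3LYP/def2-SVP//B3LYP-D3(BJ)/def2-SVP in the gas phase. The last single point has a -30.9 kcal/mol reaction energy in electronic energy between the minima at the two ends of the path at ωB97M-V/def2-TZVP//B3LYP-D3(BJ)/def2-SVP in the gas phase.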